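`N[CH:3](CO)[N+:7]#[C-:1]`

C3-C1 and C3-N7 are the two bonds at stake in `N[CH:3](CO)[N+:7]#[C-:1]>>N[CH:3](CO)[C:1]#[N:7]`. The steps of one class all share one pattern of changing bonds between the same elements; in this step a carbon-carbon bond forms and a carbon-nitrogen bond breaks; the members are steps that start from one molecule, taken from a public data set and computed anew. In the steps of one class the same bonds change and the same ones share an atom; the members have at most 10 non-hydrogen atoms.

What is the reactant? It is an isocyanide with six non-hydrogen atoms and an open chain. The terminal atom C1 is joined by a triple bond to N7, and N7 is joined to C3. As drawn, N7 carries a positive formal charge and C1 a negative one.

What sits at C3? This carbon has four neighbours: N7, the nitrogen of an amino group, the carbon of a hydroxymethyl group, and one hydrogen.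

What sits at the other two reacting atoms? C1 has N7 as its single neighbour and bears no hydrogen. N7 has two neighbours, C3 and C1.

Which bonds change? C3-N7 breaks and C3-C1 forms, and C3 is the atom that these two bonds share. The reactant holds the two-atom unit through its nitrogen end, and the product holds it through its carbon end. Reactant and product are isomers.

What is the product? It is a nitrile, drawn with uncharged atoms. C1 now bears C3 beside its triple bond, and N7 is the terminal atom, bonded to C1 alone.

The two barriers told here count from the minimum at the reactant end of the path; in this class one molecule passes through the saddle point; all at B3LYP-D3(BJ)/def2-SVP, geometries and harmonic frequencies too, as an ideal gas at 298.15 K and 1 atm. From electronic to Gibbs free energy a barrier adds three changes: zero-point energy, thermal enthalpy, and entropy times minus the temperature. -1.3 kcal/mol: that is the correction of this step, whose barrier is 31.6 kcal/mol in electronic energy and 30.3 kcal/mol in free energy. In the 135 steps counted for this class the median correction is -1.6 kcal/mol, four in five from -3.1 kcal/mol to -0.2 kcal/mol; this step's correction lies inside that range. With 1.6 kcal/mol taken off, the electronic barrier met the barrier in free energy within 1.5 kcal/mol in at least four of five counted steps; the same serves for a further step of the class. Applied here the rule yields 30.0 kcal/mol, the calculation 30.3 kcal/mol; that leaves 0.3 kcal/mol, which is inside the margin.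

How often such an estimate holds was counted on some computed cases of the class; for further cases it may hold less often.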